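`CO[C:9](=[CH2:4])[O:1][CH2:7][C:5](c1cccc([N+](=O)[O-])c1)=[CH2:8]`

We have two bonds to settle at this board: C4-C8 has to be made and O1-C7 has to be broken, in `CO[C:9](=[CH2:4])[O:1][CH2:7][C:5](c1cccc([N+](=O)[O-])c1)=[CH2:8]>>CO[C:9]([CH2:4][CH2:8][C:5](c1cccc([N+](=O)[O-])c1)=[CH2:7])=[O:1]`.

Let us read the left side atom by atom. C4 is a methylene end, double-bonded to C9, and C9 also carries the methoxy group and O1. O1 links C9 to C7, C7 is joined to C5, and C5 carries the nitro-substituted aryl ring and a second methylene end, C8. On the right side, C9-O1 rises to a double bond and C4-C9 drops to a single bond, which leaves C9 in an ester group. At the other end of the chain, C7-C5 rises to a double bond and C5-C8 drops to a single bond.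

As drawn, from left to right, this step is a Claisen-type [3,3]-sigmatropic rearrangement of an allyl vinyl or allyl aryl ether, sulfide or amine.

We take the saddle point and the minima on both sides as optimised at B3LYP-D3(BJ)/def2-SVP in the gas phase. At the saddle point the reacting atoms form a ring of six atoms, and its shape is a boat. How high is this saddle point above the reactant? How far apart do other levels place it on these same structures? And what does each level give for the reaction energy?

What follows is electronic energy at B3LYP-D3(BJ)/def2-SVP in the gas phase, with each barrier counted from the reactant at its lowest located minimum, wherever nothing else is named.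

We begin at the level of the optimisation, where the saddle point stands at a barrier of 22.6 kcal/mol at B3LYP-D3(BJ)/def2-SVP in the gas phase, in electronic energy, above the reactant at its lowest located minimum. At the product end we have a reaction energy of -34.3 kcal/mol at B3LYP-D3(BJ)/def2-SVP in the gas phase, in electronic energy, between the reactant and the product, each at its lowest located minimum.

What happens when we change the basis set alone? This first single point returns a barrier of 21.1 kcal/mol at B3LYP-D3(BJ)/def2-TZVP//B3LYP-D3(BJ)/def2-SVP in the gas phase, in electronic energy, above the reactant at its lowest located minimum. Going from B3LYP-D3(BJ)/def2-SVP to B3LYP-D3(BJ)/def2-TZVP//B3LYP-D3(BJ)/def2-SVP, in electronic energy in the gas phase, lowers the barrier, counted from the reactant at its lowest located minimum, by 1.5 kcal/mol. The step as a whole carries a reaction energy of -35.2 kcal/mol at B3LYP-D3(BJ)/def2-TZVP//B3LYP-D3(BJ)/def2-SVP in the gas phase, in electronic energy, between the reactant and the product, each at its lowest located minimum.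

Now we leave that basis set in place and change the functional. The next single point returns a barrier of 23.0 kcal/mol at PBE0-D3(BJ)/def2-TZVP//B3LYP-D3(BJ)/def2-SVP in the gas phase, in electronic energy, above the reactant at its lowest located minimum. Going from B3LYP-D3(BJ)/def2-SVP to PBE0-D3(BJ)/def2-TZVP//B3LYP-D3(BJ)/def2-SVP, in electronic energy in the gas phase, moves the barrier, counted from the reactant at its lowest located minimum, by 0.4 kcal/mol: the two values count as about the same. For the whole step we write down a reaction energy of -36.6 kcal/mol at PBE0-D3(BJ)/def2-TZVP//B3LYP-D3(BJ)/def2-SVP in the gas phase, in electronic energy, between the reactant and the product, each at its lowest located minimum.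

A third functional comes to the board with two basis sets, and the first pairing yields a barrier of 25.7 kcal/mol at ωB97X-D/6-311+G(d,p)//B3LYP-D3(BJ)/def2-SVP in the gas phase, in electronic energy, above the reactant at its lowest located minimum. Going from B3LYP-D3(BJ)/def2-SVP to ωB97X-D/6-311+G(d,p)//B3LYP-D3(BJ)/def2-SVP, in electronic energy in the gas phase, raises the barrier, counted from the reactant at its lowest located minimum, by 3.1 kcal/mol. Its figure for the whole step is a reaction energy of -38.4 kcal/mol at ωB97X-D/6-311+G(d,p)//B3LYP-D3(BJ)/def2-SVP in the gas phase, in electronic energy, between the reactant and the product, each at its lowest located minimum.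

The second pairing uses the basis set of the optimisation, and there we read a barrier of 27.7 kcal/mol at ωB97X-D/def2-SVP//B3LYP-D3(BJ)/def2-SVP in the gas phase, in electronic energy, above the reactant at its lowest located minimum. Going from B3LYP-D3(BJ)/def2-SVP to ωB97X-D/def2-SVP//B3LYP-D3(BJ)/def2-SVP, in electronic energy in the gas phase, raises the barrier, counted from the reactant at its lowest located minimum, by 5.1 kcal/mol. The last entry on our board is a reaction energy of -36.9 kcal/mol at ωB97X-D/def2-SVP//B3LYP-D3(BJ)/def2-SVP in the gas phase, in electronic energy, between the reactant and the product, each at its lowest located minimum.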